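What does the calculation give for the barrier of the step `C/[N+:1]([CH2-:2])=[CH:7]/C.CCC[C:3]#[C:4]C>>CCC[C:3]1=[C:4](C)[CH2:2][N:1](C)[C@H:7]1C`, for the two forming bonds at its transition state, and for the place of that transition state on the path?

The forecaster saw the structures and the bonds that change. It saw no number of the calculation. The step drawn here, read from left to right, is a 1,3-dipolar cycloaddition of an azomethine ylide to an alkyne. Partner A is `[CH2-:2]/[N+:1](C)=[CH:7]\C`, which bears N1, C2 and C7, and partner B is `C[C:4]#[C:3]CCC`, which bears C3 and C4.

The structures can be read as follows. In partner A, N1 carries a methyl group and the positive formal charge, C2 is a methylene end with the negative formal charge, and C7 bears a methyl group and is double-bonded to N1. In partner B, a triple bond joins C3, which bears a propyl group, to C4, which bears a methyl group. C7-C3 and C2-C4 form and close a ring of five atoms, C7-N1 drops to a single bond, and the product has a double bond between C3 and C4.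

The forecaster reasoned that two strong sigma bonds would replace two pi bonds and that the charge separation of the dipole would vanish. It concluded that the step should be strongly exothermic. Such a step should have an early transition state with long forming bonds. The forecaster thought an alkyne with only alkyl groups would push the barrier up somewhat. The alkyl groups were expected to add a further small cost. The forecaster expected the two forming bonds to be unequal. It reasoned that C2 would be the more accessible and more carbanion-like end and would reach C4, the alkyne carbon with the methyl group. The forecaster reasoned that the methyl group on C7 and the propyl group on C3 would hold C7-C3 back. It concluded that C2-C4 should be the shorter bond at the transition state, and that C7-C3 should be the longer one.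

Now the energies. Unless the sentence names something else, read every energy as electronic energy at ωB97M-V/def2-TZVP on geometries from B3LYP-D3(BJ)/def2-SVP in the gas phase and every barrier as measured from the separated molecules. For the step as a whole the calculation gives a reaction energy that comes to -83.2 kcal/mol between the separate, relaxed molecules of the two sides, in electronic energy at ωB97M-V/def2-TZVP//B3LYP-D3(BJ)/def2-SVP in the gas phase. The climb to the saddle point is a barrier that comes to 4.7 kcal/mol above the separated molecules, in electronic energy at ωB97M-V/def2-TZVP//B3LYP-D3(BJ)/def2-SVP in the gas phase. The blind forecast of 11.0 kcal/mol for the barrier in electronic energy above the separated molecules at ωB97M-V/def2-TZVP//B3LYP-D3(BJ)/def2-SVP in the gas phase proved 6.3 kcal/mol too high.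

Next comes the geometry of the saddle point, starting with the new bond between the methyl-bearing carbon of partner A and the propyl-bearing carbon of partner B. The optimised structure has C7-C3 at 2.46 Å at the transition state, beside C7-C3 at 1.52 Å at the product end of the path. The blind forecast of 2.40 Å for C7-C3 at the transition state proved 0.06 Å too short, which counts as a hit.

The other new bond joins the methylene end of partner A to the methyl-bearing carbon of partner B. Here the saddle point shows C2-C4 at 2.47 Å, beside C2-C4 at 1.51 Å at the product end of the path. The blind forecast of 2.25 Å for C2-C4 at the transition state proved 0.22 Å too short. Set side by side, C7-C3 at the transition state, 2.46 Å, and C2-C4, 2.47 Å, are about the same.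

The frontier orbitals of the two partners are the next thing to read. Partner A brings the HOMO of partner A at -4.1 eV at B3LYP-D3(BJ)/def2-SVP and the LUMO of partner A at 0.2 eV at B3LYP-D3(BJ)/def2-SVP. Partner B brings the HOMO of partner B at -6.7 eV at B3LYP-D3(BJ)/def2-SVP and the LUMO of partner B at 1.2 eV at B3LYP-D3(BJ)/def2-SVP. Between the two pairings, the gap from the HOMO of partner A to the LUMO of partner B at B3LYP-D3(BJ)/def2-SVP, 5.2 eV, is smaller than the gap from the HOMO of partner B to the LUMO of partner A at B3LYP-D3(BJ)/def2-SVP, 6.9 eV.

What has happened to the electrons and the bonds at the saddle point? By bond order is meant the Wiberg bond order in the IAO basis, by charge the IAO charge, at B3LYP-D3(BJ)/def2-SVP. Partner A has given up 0.14 e of charge at the transition state, and partner B has taken up 0.14 e of charge at the transition state. The bonds of the starting molecules stand at a C3-C4 bond order of 2.54 at the transition state, a C7-N1 bond order of 1.32 and a C2-N1 bond order of 1.32. The new bonds have a C7-C3 bond order of 0.22 and a C2-C4 bond order of 0.23.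

How does the path run from one end to the other? The path has a single stage, and along the path C2-C4 and C7-C3 change together. The same structure carries a synchronicity of 0.98 at the transition state.

There remains the place of the saddle point on the path. C7-C3 stands at 21% of its change in bond order at the transition state, and C2-C4 stands at 22% of its change in bond order. The two forming bonds have made 22% of their change in bond order on average. The blind forecast that the transition state would be early holds: the saddle point is early.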